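`c1ccc([C:3]#[N+:2][S-:4])cc1.FC(F)(F)C[C:5]#[CH:1]>>FC(F)(F)C[c:5]1[c:3](-c2ccccc2)[n:2][s:4][cH:1]1`

`c1ccc([C:3]#[N+:2][S-:4])cc1.c1cc(C[C:5]#[CH:1])co1>>c1ccc(-[c:3]2[n:2][s:4][cH:1][c:5]2Cc2ccoc2)cc1`

Taken from left to right as drawn, each of the two reactions is a 1,3-dipolar cycloaddition of a nitrile sulfide to an alkyne.

One group is all that changes between the two reactions: a trifluoromethyl group in the trifluoromethyl member, a 3-furyl group in the 3-furyl member. On the left-hand side of each stand two molecules. One of them is the same in both members: a nitrile sulfide with the chain C3, N2, S4, a phenyl ring on C3, a triple bond C3-N2 and formal charges on N2 and S4. The other is a terminal alkyne with a triple bond C5-C1, where C1 carries a hydrogen and C5 carries a methylene carbon. On the right-hand side of each stands one molecule, with a five-membered ring of three carbons, one nitrogen and one sulfur. For both members alike, C3-C5 forms and S4-C1 forms, and the ring runs C3, N2, S4, C1, C5. No link between two atoms is gone. C3-N2 and C5-C1 are drawn as ring bonds on the right-hand side, in place of the triple bonds of the left-hand side, and the formal charges are absent there. The changed group stands on the methylene carbon on both sides. That carbon is bonded to C5, so the group sits one atom removed from C5: neither on an atom whose bonds change nor next to one.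

Structures are not part of the comparison: reactants and products are those optimised at B3LYP-D3(BJ)/def2-SVP for both levels; only the level changes; the reaction energies stay electronic and in the gas phase; right-hand side less left-hand side, taken between the separate, relaxed molecules of the two sides: that is either member's reaction energy; two reaction energies within 1.0 kcal/mol of each other are too close to call; otherwise the more negative one is named as the lower.

The trifluoromethyl member has a reaction energy of -80.6 kcal/mol at B3LYP-D3(BJ)/def2-SVP, the 3-furyl member one of -78.4 kcal/mol: a difference of 2.2 kcal/mol, and the trifluoromethyl member lies lower.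

At ωB97M-V/def2-TZVP, -86.6 kcal/mol is computed as the reaction energy of the trifluoromethyl member, -85.2 kcal/mol as that of the 3-furyl member; the two differ by 1.4 kcal/mol, with the trifluoromethyl member the lower.

Subtracting the trifluoromethyl member's reaction energy from the 3-furyl member's gives the energy of a formal exchange: the 3-furyl member's reaction forwards, the trifluoromethyl member's backwards.

The step from B3LYP-D3(BJ)/def2-SVP to ωB97M-V/def2-TZVP changes the reaction energy of the trifluoromethyl member by -6.0 kcal/mol and that of the 3-furyl member by -6.8 kcal/mol; with its sign, the difference is +2.2 kcal/mol before and +1.4 kcal/mol after the change, 0.8 kcal/mol apart.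

The count for this class covers 434 pairs built from 325 reactions: a reaction energy shifts by 6.5 kcal/mol in the median, a difference by 0.5 kcal/mol (sizes only); eight in ten differences change by 1.1 kcal/mol at most; of 229 pairs with a lower member at B3LYP-D3(BJ)/def2-SVP, that member is still the lower at ωB97M-V/def2-TZVP in 199, the other one in 6, and the call is too close in 24; this pair was itself counted for the class.

If a pair is a new one of this class, carry the difference at B3LYP-D3(BJ)/def2-SVP over unchanged; eight times out of ten the difference at ωB97M-V/def2-TZVP lies within 1.1 kcal/mol of that; the lower member stays the lower in 199 of 229 pairs that can be ranked; one reaction energy alone shifts by 6.5 kcal/mol in the median, at least double the 0.5 kcal/mol of a difference; what is measured is the change of level, not the error of either level.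

In this pair the difference changes by 0.8 kcal/mol, within the rule's 1.1 kcal/mol; the trifluoromethyl member stays the lower member, at B3LYP-D3(BJ)/def2-SVP and at ωB97M-V/def2-TZVP.

How often such an estimate holds was counted on some computed cases of the class; for further cases it may hold less often.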